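In `CC(=O)c1ccc([C:7]#[N+:5][N-:2][C:3](C)=[O:1])cc1>>CC(=O)c1ccc(-[c:7]2[o:1][c:3](C)[n:2][n:5]2)cc1`, the one bond to be made is C7-O1, and no bond is broken outright; N2-C3, C7-N5 and C3-O1 change in order alone. As drawn, from left to right, this step is a ring closure of an N-acyl nitrile imine to a 1,3,4-oxadiazole.

The reactant, `CC(=O)c1ccc([C:7]#[N+:5][N-:2][C:3](C)=[O:1])cc1`, is an open chain that runs from C7 through N5 and N2 to C3 and ends at O1. C7 stands at one end of this chain: it is triply bonded to N5 and joined on its other side to a benzene ring. N5 carries a formal positive charge and N2 a formal negative charge, so the molecule is neutral overall. C3 is a carbonyl carbon: it bears a methyl group, is double-bonded to O1 and is single-bonded to N2. The benzene ring bears a further acetyl group in the para position relative to C7; the atoms of that group carry no labels, and none of its bonds stands among those that change. The nitrogen-nitrogen bond is likewise absent from the bonds that change.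

The product, `CC(=O)c1ccc(-[c:7]2[n:5][n:2][c:3](C)[o:1]2)cc1`, holds a five-membered ring and carries no formal charges. Going round that ring, one meets C7, O1, C3, N2 and N5. The two ends of the chain, C7 and O1, meet in the new bond, so the open chain closes on itself. O1 then stands between two carbons, C7 and C3, and the two nitrogens stand side by side on the opposite edge of the ring. With the ring of the product written in alternating single and double bonds, C3-O1 drops to a single bond, N2-C3 rises to a double bond, and the triple bond C7-N5 becomes a double bond.

The groups at the reacting atoms stay where they are drawn. C7 keeps the benzene ring with its acetyl group, and C3 keeps the methyl group. Of the atoms that change their bonding, C7 and C3 alone bear carbon groups outside the chain; N5, N2 and O1 bear none, in the reactant and in the product alike. Neither C7 nor C3 bears a hydrogen.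

Counted from the minimum at the reactant end of the path, the energies are electronic, at B3LYP-D3(BJ)/def2-SVP in the gas phase; how far a bond has come is measured by the share made of its change in Wiberg bond order from end to end of the path. The step has a barrier of 5.9 kcal/mol and a reaction energy of -33.0 kcal/mol. At the saddle point C7-O1 measures 2.32 Å (bond order 0.21). At the saddle point the forming bond has come 16% of its way; its class, 97 steps computed alike, has a median of 16%, with eight of ten from 15% to 17%: this step lies at that median. Cut in two at their median reaction energy, -31.8 kcal/mol, these steps stand so: the more downhill half has its saddle points at a median of 16%, the other half at 16%: within a point of each other: in this class the two halves do not part; this step is of the more downhill half. Beside two other classes computed alike, from the most downhill on, each with its median reaction energy and the median of how far the bonds have come at its saddle points: 66 steps of the kind a 1,5-electrocyclisation of a C-vinyl nitrile ylide: -42.9 kcal/mol, 25%; this step's own class, 97 steps: -31.8 kcal/mol, 16%; 160 steps of the kind a loss of dihydrogen from a five-membered ring (a 1,4-elimination across the ring): +9.0 kcal/mol, 46%. On a next step of this step's class allow for one point to either side of the class's median: eight of ten or more of its steps lie within that. This step's reaction energy is better taken from ωB97M-V/def2-TZVP, which on the same geometries gives -42.2 kcal/mol. At ωB97M-V/def2-TZVP the median reaction energy for this step's class would be about -41 kcal/mol in place of -31.8 kcal/mol. At ωB97M-V/def2-TZVP the median reaction energy for the 1,5-electrocyclisation of a C-vinyl nitrile ylide would be about -51 kcal/mol in place of -42.9 kcal/mol.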